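The reaction as drawn, `CC[C@:4]1(C2OCCO2)[CH2:7][C:6](=O)[O:3]1>>CC[C:4](C1OCCO1)=[O:3].O=[C:6]=[CH2:7]`, has an ethyl group and a dioxolanyl group on C4 and two hydrogens on the neighbouring ring atom C7. The step drawn here, read from left to right, is a [2+2] cycloreversion of a beta-lactone to a ketene and a carbonyl compound. The reactant `CC[C@:4]1(C2OCCO2)[CH2:7][C:6](=O)[O:3]1` is the beta-lactone, and its four-membered ring has O3 bonded to C6, C6 to C7, C7 to C4, and C4 back to O3. C6 is the carbonyl carbon of the lactone: it bears an exocyclic oxygen and is bonded to the ring oxygen O3 and to the methylene carbon C7. C4 is a stereocentre with four different neighbours: O3, C7, the methylene carbon of the ethyl group and the attached carbon of the dioxolanyl group. That dioxolanyl group is a five-membered ring of two oxygens and three carbons; its attached carbon lies between the two oxygens and carries one hydrogen. Neither the dioxolane ring nor the ethyl group changes between the two sides of the arrow. The change lies in the four-membered ring, where two opposite bonds break, C7-C4 and O3-C6. C7-C6 rises to a double bond, and C4-O3 rises to a double bond. In the ketone `CC[C:4](=[O:3])C1OCCO1`, O3 is the carbonyl oxygen on C4, which now bears the ethyl and dioxolanyl groups as its two other substituents and is no stereocentre. In the ketene `[CH2:7]=[C:6]=O`, C6 keeps its exocyclic oxygen and C7 is a methylene end doubly bonded to C6. The geometries come from B3LYP-D3(BJ)/def2-SVP; the barriers, electronic energies in the gas phase, count from the reactant at its lowest located minimum. The barrier of this step: 54.6 kcal/mol at B3LYP/def2-SVP; 54.7 kcal/mol at B3LYP-D3(BJ)/def2-SVP; the move, +0.1 kcal/mol. In its class, 161 steps computed alike, the same change comes to -0.6 kcal/mol in the median and to between -1.1 kcal/mol and 0.0 kcal/mol in eight of ten: this step lies over the upper end of that span. In eight of ten or more of these steps the class's median, added to the barrier at B3LYP/def2-SVP, gave the barrier at B3LYP-D3(BJ)/def2-SVP to within 0.6 kcal/mol: on a next step of the class computed alike allow for that much. Tried on this step: 54.0 kcal/mol expected, 54.7 kcal/mol found at B3LYP-D3(BJ)/def2-SVP: off by 0.7 kcal/mol, outside the allowance.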